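A: On seeing the structures, the forecaster thought at once of the small ring. The step is `CN(C)C(=O)[C:5]1([S@:6](C)=[O:4])CC[CH2:8]1>>CN(C)C(=O)[C:5]1=[CH:8]CC1.C[S:6][OH:4]`. The step drawn here, read from left to right, is a sulfoxide syn elimination.

B: What can be read off the drawing alone?

A: The ring has four atoms: C5, C8 and two methylene carbons. C5 carries the dimethylamide group and the sulfur S6, and S6 carries a methyl group and O4. H8 sits on C8, right next door to C5. H8-C8 and C5-S6 break, H8-O4 forms, S6-O4 drops to a single bond, and C8-C5 rises to a double bond inside the ring.

B: So the new double bond has to fit into that ring. What was made of this?

A: The forecaster thought the ring would resist the flattening that a double bond needs.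

B: And the flow of electrons?

A: The forecaster pictured the proton going onto oxygen and the carbon-sulfur electrons leaving with sulfur. It reasoned that C8 would gather some negative character and that C5 would gather some positive character. The forecaster reasoned that the amide on C5 would do little to help that positive character. Ring and amide should both push the barrier upward.

B: What pulled the other way?

A: The amide was expected to conjugate with the forming double bond. The forecaster also reasoned that the small ring would preorganize the geometry, with H8 held on the same side as O4. It concluded that the upward push would outweigh these two aids.

B: And the geometry of the transition state?

A: The forecaster expected that C5-S6 would be clearly stretched, and that H8-C8 would lengthen by less. It judged that the transition state would be central.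

B: Then on to the calculation. Which transition state are we looking at?

A: The transition state is s-cis, the oxygen of the non-reacting carbonyl group on C5 lying on the same side of its bond to C5 as the forming double bond C8-C5.

B: Start with the sulfur. What happens to its bond to carbon?

A: The calculation has a C5-S6 distance of 1.88 Å at the reactant end of the path, then a C5-S6 distance of 2.53 Å at the transition state. The forecast of 2.35 Å for C5-S6 was 0.18 Å too short.

B: And the bond that gives up the hydrogen?

A: The computed path has an H8-C8 distance of 1.10 Å at the reactant end of the path, then an H8-C8 distance of 1.31 Å at the transition state. The forecast of 1.35 Å for H8-C8 was 0.04 Å too long, which counts as a hit.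

B: Where does that leave the hydrogen relative to oxygen?

A: The optimised saddle point has an H8-O4 distance of 1.29 Å, and the path ends with an H8-O4 distance of 0.98 Å at the product end of the path.

B: What moves in the mode that crosses the saddle?

A: The saddle point has a single imaginary frequency of 1008i cm-1. H8-O4 makes up 54% of the stretching of the three forming and breaking bonds in the imaginary mode, and H8-C8 makes up 46% of the stretching of the three forming and breaking bonds in the imaginary mode. C5-S6 makes up 0% of the stretching of the three forming and breaking bonds in the imaginary mode.

B: And the bonding at that point?

A: The charges are IAO charges and the bond orders are of Wiberg's kind, in the IAO basis, at B3LYP-D3(BJ)/def2-SVP. The saddle point has H8-O4 with a bond order of 0.40 at the transition state, H8-C8 with a bond order of 0.48 and C5-S6 with a bond order of 0.31. In the ring, the computed structure has C8-C5 with a bond order of 1.32.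

B: Put those against the two ends of the path.

A: H8-O4 has made 48% of its change in bond order, H8-C8 has made 51% of its change in bond order, and C5-S6 has made 62% of its change in bond order. At the transition state, H8-C8 and H8-O4 are about equally far along. The three forming and breaking bonds have made 53% of their change in bond order on average at the transition state, and the structure has a synchronicity of 0.92 at the transition state. The path runs in one stage. The blind forecast that the transition state would be central holds: this is a central transition state.

B: That leaves the energy. What does the whole step cost?

A: Unless something else is named, barriers are counted from the reactant at its lowest located minimum and given in electronic energy, in the gas phase, at ωB97M-V/def2-TZVP//B3LYP-D3(BJ)/def2-SVP. For the overall step, the calculation has a reaction energy of 25.2 kcal/mol at ωB97M-V/def2-TZVP//B3LYP-D3(BJ)/def2-SVP in the gas phase, in electronic energy, between the separate, relaxed molecules of the two sides.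

B: And the climb to the saddle point?

A: The computed climb comes out as a barrier of 38.2 kcal/mol at ωB97M-V/def2-TZVP//B3LYP-D3(BJ)/def2-SVP in the gas phase, in electronic energy, above the reactant at its lowest located minimum. The blind forecast of 31.0 kcal/mol for the barrier in electronic energy above the reactant at its lowest located minimum at ωB97M-V/def2-TZVP//B3LYP-D3(BJ)/def2-SVP in the gas phase was 7.2 kcal/mol too low.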